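In the reaction `O=[C:9]=[CH:4]F.COC(OC)[CH:1]=[O:3]>>COC(OC)[C@H:1]1[C@@H:4](F)[C:9](=O)[O:3]1`, fluorine and one hydrogen sit on C4 of the ketene `O=[C:9]=[CH:4]F`. Its neighbour C9 carries no hydrogen and no other substituent: it is bonded only to C4 and to the ketene oxygen, by a double bond on each side. In the aldehyde `COC([CH:1]=[O:3])OC`, C1 bears one hydrogen and is doubly bonded to O3. The third bond at C1 runs to an acetal carbon, which holds two methoxy groups and one hydrogen. Each partner thus offers one double bond to the step: C4-C9 in the ketene, C1-O3 in the aldehyde. Four atoms carry the change, two from each partner. The new bond C4-C1 forms between the fluorine-bearing carbon and the aldehyde carbon, and the new bond C9-O3 forms between the central ketene carbon and the aldehyde oxygen. The product `COC(OC)[C@@H:1]1[O:3][C:9](=O)[C@@H:4]1F` is a four-membered lactone with one oxygen and three carbons in the ring. Around that ring, O3 is bonded to C1 and C9, C9 to C4, and C4 to C1. C9 is now the lactone carbonyl carbon and keeps the former ketene oxygen as its double-bond partner. C4 still bears fluorine and one hydrogen; C1 still bears one hydrogen, and the acetal carbon stands on it as a dimethoxymethyl group. C1 and C4 are both stereocentres in the product as drawn.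

Energies are electronic, at B3LYP-D3(BJ)/def2-SVP; the barrier is counted from the complex of the two partners; each number in a solvent rests on single points at the gas-phase geometries and is set against the gas phase; 0.5 kcal/mol or less counts as about the same. The calculation gives a barrier of 14.8 kcal/mol in the gas phase. The acetal carbon on C1 holds both methoxy groups and stands outside the four atoms that carry the change. For acetonitrile, the conductor-like model lowers the barrier by 1.3 kcal/mol; SMD lowers it by 2.3 kcal/mol. For toluene, the conductor-like model lowers the barrier by 0.7 kcal/mol; SMD lowers it by 1.5 kcal/mol. Fluorine remains on C4 from reactant to product, and the carbon-oxygen double bond at C9 remains in place. Acetonitrile leaves the barrier 0.6 kcal/mol below where toluene leaves it, both in the conductor-like model. By charge is meant the IAO charge. The labelled atoms are C1, the aldehyde carbon, O3, its oxygen, C4, the fluorine-bearing ketene carbon, and C9, the central ketene carbon; at them the new bonds C4-C1 and C9-O3 form, while C4-C9 and C1-O3 each drop to a single bond. Signs aside, the labelled atoms bear about as much charge at the transition state as at the reactant end of the path. In every 100 steps computed alike whose labelled atoms bear about as much charge, signs aside, at the transition state, acetonitrile in the conductor-like model lowers the barrier in 51, raises it in 16 and leaves it about the same in 33: this step belongs to the 51 with the lower barrier; in SMD acetonitrile lowers this step's barrier.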